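`COc1ccc(/[CH:2]=[CH:8]/[O:3][CH2:5][C:1]#[CH:4])cc1>>COc1ccc([C@H:2]([CH:4]=[C:1]=[CH2:5])[CH:8]=[O:3])cc1`

`CO/[CH:2]=[CH:8]/[O:3][CH2:5][C:1]#[CH:4]>>CO[C@H:2]([CH:4]=[C:1]=[CH2:5])[CH:8]=[O:3]`

The pair shown is made of two reactions of a single class: each time, from left to right as drawn, a propargyl Claisen-type [3,3]-sigmatropic rearrangement to an allene.

One group separates the two structures: the 4-methoxyphenyl member carries a 4-methoxyphenyl group on C2, and the methoxy member carries a methoxy group there. The first is attached through a ring carbon, the second through its oxygen. The left-hand side of each reaction is an ether: O3 links C8, the far end of the double bond C2-C8, to the methylene carbon C5, and C5 is joined to C1, which is triply bonded to the terminal carbon C4. The right-hand side of each reaction is an aldehyde bearing an allene. In both reactions the new bond is C2-C4, and O3-C5 is lost. C2-C8 drops to a single bond, while C8-O3 rises to a double bond, giving the aldehyde group, and C5-C1 rises to a double bond. C1-C4, triple on the left-hand side, is drawn double on the right-hand side, and C4, C1 and C5 make up the allene. On the left-hand side the changed group sits on C2, an alkene carbon. On the right-hand side it sits on that same atom, now a saturated carbon bonded to the group, C4, C8 and one hydrogen.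

The reaction energies compared are electronic ones, from the single level B3LYP-D3(BJ)/def2-SVP; the same structures, those optimised in the gas phase, are used in both media; both reaction energies are defined alike: the difference between the reactant and the product, each at its lowest located minimum, with the left-hand side subtracted; lower means more negative or less positive, and a lower member is named only where the two differ by more than 1.0 kcal/mol.

In the gas phase the 4-methoxyphenyl member shows a reaction energy of -20.4 kcal/mol, the methoxy member one of -23.7 kcal/mol; the difference comes to 3.3 kcal/mol, and the lower value belongs to the methoxy member.

The 4-methoxyphenyl member has a reaction energy of -19.4 kcal/mol in a conductor-like polarizable continuum model of acetonitrile, the methoxy member one of -22.7 kcal/mol; the difference comes to 3.3 kcal/mol, and the lower value belongs to the methoxy member.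

Subtracting the 4-methoxyphenyl member's reaction energy from the methoxy member's gives the energy of a formal exchange: the methoxy member's reaction forwards, the 4-methoxyphenyl member's backwards.

The 4-methoxyphenyl member's reaction energy shifts by +1.0 kcal/mol between the gas phase and the conductor-like model of acetonitrile; the methoxy member's shifts by +1.0 kcal/mol: the difference stays at -3.3 kcal/mol, the same to the tenth.

For 80 counted pairs from 55 reactions of the class, a reaction energy shifts by 0.6 kcal/mol in the median, a difference by 0.5 kcal/mol (sizes only); eight in ten differences change by 0.8 kcal/mol at most; a lower member is named in the gas phase in 70 pairs; in the conductor-like model of acetonitrile that member stays lower in 65, gives way in none, and the call is too close in 5; this pair is one of the pairs counted for the class.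

Looking ahead to the next pair of this class, no correction is applied: the difference in the gas phase is taken over in the conductor-like model of acetonitrile, and eight times out of ten that misses by 0.8 kcal/mol or less; in 65 of the 70 ranked pairs the lower member stays the same; for a single reaction energy the median shift is 0.6 kcal/mol: above a difference's 0.5 kcal/mol, yet under twice that; the counts compare one setting with the other and give no verdict on the continuum model.

In this pair the difference is the same to the tenth at both settings, within the rule's 0.8 kcal/mol; the methoxy member stays the lower member, in the gas phase and in the conductor-like model of acetonitrile.

How often such an estimate holds was counted on some computed cases of the class; for further cases it may hold less often.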